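`CC(C)[C:2]#[C:7][CH2:4][O:5][S@:8](C)=O`

An isopropyl group sits on C2, one end of the carbon-carbon triple bond C2-C7, and the other end, C7, carries the methylene carbon C4. C4 is joined to O5, and O5 to S8, a stereocentre as drawn that also bears a methyl group and a doubly bonded oxygen. The atoms C2, C7, C4, O5 and S8 thus make up a chain of five, with C2 and S8 at its two ends. The reaction as drawn is `CC(C)[C:2]#[C:7][CH2:4][O:5][S@:8](C)=O>>CC(C)[C:2](=[C:7]=[CH2:4])[S:8](C)(=O)=[O:5]`. As drawn, from left to right, this step is a [2,3] rearrangement of a propargyl sulfinate to an allenyl sulfone. The bond C2-S8 forms, joining the alkyne carbon that bears the isopropyl group to sulfur. The bond C4-O5 breaks, which parts the methylene carbon from its oxygen. The triple bond C2-C7 becomes a double bond, C7-C4 rises to a double bond, and O5-S8 rises to a double bond. New in the product is the allene unit of C2, C7 and C4, with C4 as its methylene end and C2 bearing the isopropyl group and S8, while S8 now carries two doubly bonded oxygens, O5 among them. Gas phase, electronic energies, barriers from the reactant at its lowest located minimum; the geometries come from B3LYP-D3(BJ)/def2-SVP. The barrier of this step: 33.6 kcal/mol at B3LYP-D3(BJ)/def2-SVP; 33.5 kcal/mol at ωB97M-V/def2-TZVP; the move, -0.1 kcal/mol. Computed alike, 85 steps of its class show a median move of -4.6 kcal/mol; eight of ten of those steps lie between -6.4 kcal/mol and +0.5 kcal/mol: this step lies inside that span. A median move of -4.6 kcal/mol is less than the scatter around it: the allowance counts for more than the median; the barrier at ωB97M-V/def2-TZVP of a next step computed alike is estimated by its barrier at B3LYP-D3(BJ)/def2-SVP with the class's median added, give or take 5.1 kcal/mol: eight of ten or more of the counted steps lay inside. The bare distance between this step's two barriers is 0.1 kcal/mol; after the median is added the sum, 29.0 kcal/mol, stands 4.5 kcal/mol away, within the allowance; for this one step adding the median widens the miss. This step is one of the 85 steps counted.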